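What has to be made, and what has to be broken? The step as drawn is `c1ccc([C:6]#[N+:4][CH2-:7])cc1.C[C:8]#[CH:5]>>C[C:8]1=[CH:5][CH2:7][N:4]=[C:6]1c1ccccc1`. Two bonds form, C6-C8 and C7-C5. Neither of them exists on the left, where the two carbon atoms C6 and C7 belong to one molecule and C8 and C5 to the other. C8-C5 and C6-N4, drawn triple on the left, stand drawn double on the right. The product holds a five-membered ring of C6, C8, C5, C7 and N4, with the phenyl group on C6 and the methyl group on C8. The step drawn here, read from left to right, is a 1,3-dipolar cycloaddition of a nitrile ylide to an alkyne.

What has to be known next is the height of the barrier, and a sceptic asks at once: height at which level? The saddle point and the minima on both sides were optimised at B3LYP-D3(BJ)/def2-SVP, and every other level here is a single point on those geometries. How far does the barrier differ from one level to the next? And what does the whole step release at each of them? The setting, unless another is named: electronic energy, B3LYP-D3(BJ)/def2-SVP, the gas phase, with a barrier measured from the separated molecules.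

Take the shifts one at a time, beginning with the namesake of the geometry's own level: in electronic energy in the gas phase, the change from B3LYP-D3(BJ)/def2-SVP to B3LYP/6-31G(d)//B3LYP-D3(BJ)/def2-SVP raises the barrier, counted from the separated molecules, by 4.2 kcal/mol. A different name comes next: in electronic energy in the gas phase, the change from B3LYP-D3(BJ)/def2-SVP to PBE0-D3(BJ)/def2-TZVP//B3LYP-D3(BJ)/def2-SVP moves the barrier, counted from the separated molecules, by 0.1 kcal/mol: the two values count as about the same. What of a third name? Here, in electronic energy in the gas phase, the change from B3LYP-D3(BJ)/def2-SVP to M06-2X/6-311+G(d,p)//B3LYP-D3(BJ)/def2-SVP raises the barrier, counted from the separated molecules, by 2.5 kcal/mol. Two levels remain, sharing one name and differing in basis set. For the first of them, in electronic energy in the gas phase, the change from B3LYP-D3(BJ)/def2-SVP to ωB97X-D/def2-SVP//B3LYP-D3(BJ)/def2-SVP raises the barrier, counted from the separated molecules, by 2.3 kcal/mol. For the second, in electronic energy in the gas phase, the change from B3LYP-D3(BJ)/def2-SVP to ωB97X-D/6-311+G(d,p)//B3LYP-D3(BJ)/def2-SVP raises the barrier, counted from the separated molecules, by 3.0 kcal/mol.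

Shifts alone leave the reader without the heights, so what are the barriers themselves? The calculation starts from a 7.2 kcal/mol barrier in electronic energy above the separated molecules at B3LYP-D3(BJ)/def2-SVP in the gas phase. The namesake gives an 11.4 kcal/mol barrier in electronic energy above the separated molecules at B3LYP/6-31G(d)//B3LYP-D3(BJ)/def2-SVP in the gas phase. Next in the same order stands a 7.3 kcal/mol barrier in electronic energy above the separated molecules at PBE0-D3(BJ)/def2-TZVP//B3LYP-D3(BJ)/def2-SVP in the gas phase. Then comes a 9.7 kcal/mol barrier in electronic energy above the separated molecules at M06-2X/6-311+G(d,p)//B3LYP-D3(BJ)/def2-SVP in the gas phase. The remaining pair opens with a 9.5 kcal/mol barrier in electronic energy above the separated molecules at ωB97X-D/def2-SVP//B3LYP-D3(BJ)/def2-SVP in the gas phase. It closes with a 10.2 kcal/mol barrier in electronic energy above the separated molecules at ωB97X-D/6-311+G(d,p)//B3LYP-D3(BJ)/def2-SVP in the gas phase.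

One question is left: what separates the two ends of the step? The computed starting figure is a reaction energy that comes to -90.3 kcal/mol in electronic energy between the separate, relaxed molecules of the two sides at B3LYP-D3(BJ)/def2-SVP in the gas phase. The namesake gives a reaction energy that comes to -87.3 kcal/mol in electronic energy between the separate, relaxed molecules of the two sides at B3LYP/6-31G(d)//B3LYP-D3(BJ)/def2-SVP in the gas phase. Next stands a reaction energy that comes to -96.8 kcal/mol in electronic energy between the separate, relaxed molecules of the two sides at PBE0-D3(BJ)/def2-TZVP//B3LYP-D3(BJ)/def2-SVP in the gas phase. Then comes a reaction energy that comes to -90.3 kcal/mol in electronic energy between the separate, relaxed molecules of the two sides at M06-2X/6-311+G(d,p)//B3LYP-D3(BJ)/def2-SVP in the gas phase. The remaining pair opens with a reaction energy that comes to -98.1 kcal/mol in electronic energy between the separate, relaxed molecules of the two sides at ωB97X-D/def2-SVP//B3LYP-D3(BJ)/def2-SVP in the gas phase. It closes with a reaction energy that comes to -94.1 kcal/mol in electronic energy between the separate, relaxed molecules of the two sides at ωB97X-D/6-311+G(d,p)//B3LYP-D3(BJ)/def2-SVP in the gas phase.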